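The forecaster's first thought, on seeing the allyl arm and the cyanate arm drawn side by side, would have been a sigmatropic shift through a closed ring. Let us put the starting material on the board, `c1coc([C@@H:1]([CH:5]=[CH2:9])[O:4][C:6]#[N:2])c1`, and next to it what we are heading for, `c1coc(/[CH:1]=[CH:5]\[CH2:9][N:2]=[C:6]=[O:4])c1`. Reading the drawing, we have a furan ring attached to C1, and C1 also carries O4 and the vinyl group made of C5 and C9. O4 is joined to C6, and C6 is joined to N2. On the other side of the arrow, N2 is attached to C9 and O4 has left C1.

The forecaster reasoned that the furan ring on C1 should spread out whatever positive or radical character builds up at the carbon that gives up its oxygen. It expected the step to be easier for that reason than for a plain allyl cyanate. The forecaster thought that the oxygen would already have pulled away from its carbon while the nitrogen would still be reaching for the far end of the alkene. It argued that the new double bond would be conjugated with the furan and that the change from cyanate to isocyanate should release energy. The forecaster inferred that this release should keep the barrier down, and it expected such rearrangements to go readily near room temperature. Weighing a breaking bond that should be well along against a forming bond that should trail it, the forecaster judged that the transition state would be central.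

Now we walk through what the calculation has for us, beginning with geometry. The reacting atoms form a ring of six atoms at the saddle point, and the mode that carries us across it has a single imaginary frequency of 192i cm-1. We start at the carbon-oxygen bond, where the optimised path has O4-C1 measuring 1.50 Å at the reactant end of the path. At the top we find O4-C1 measuring 2.01 Å at the transition state. The forecast of 2.10 Å for O4-C1 was 0.09 Å too long, which counts as a hit. Across the ring, at the other contact, the saddle point shows N2-C9 measuring 2.77 Å. For that distance, the forecast of 2.30 Å for N2-C9 was 0.47 Å too short.

Next we ask how far each bond has come, and for that we need a convention: bond orders are Wiberg bond orders in the IAO basis and charges are IAO charges, at B3LYP-D3(BJ)/def2-SVP. By this count, O4-C1 stands at 58% of its change in bond order at the transition state, while N2-C9 stands at 9% of its change in bond order. Across the pair, on average the two forming and breaking bonds stand at 33% of their change in bond order. On where the saddle point lies along the path: the blind forecast that the transition state would be central does not hold: the saddle point is early.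

What remains on our board is the energy. We fix the terms once: what follows is electronic energy at B3LYP-D3(BJ)/def2-TZVP on geometries from B3LYP-D3(BJ)/def2-SVP in the gas phase wherever nothing else is named, with each barrier counted from the reactant at its lowest located minimum. For the whole step the computed result is a reaction energy of -35.0 kcal/mol in electronic energy between the separate, relaxed molecules of the two sides at B3LYP-D3(BJ)/def2-TZVP//B3LYP-D3(BJ)/def2-SVP in the gas phase. For the climb itself we write down a barrier in electronic energy above the reactant at its lowest located minimum at B3LYP-D3(BJ)/def2-TZVP//B3LYP-D3(BJ)/def2-SVP in the gas phase that comes to 5.7 kcal/mol. Set against that figure, the blind forecast of 20.0 kcal/mol for the barrier in electronic energy above the reactant at its lowest located minimum at B3LYP-D3(BJ)/def2-TZVP//B3LYP-D3(BJ)/def2-SVP in the gas phase was 14.3 kcal/mol too high. On the same geometries the more reliable ωB97M-V/def2-TZVP gives this step a barrier of 14.8 kcal/mol and a reaction energy of -30.4 kcal/mol.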